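What number is the barrier of the step below, and how does it vary with the way it is counted? In `C[S@H+:2][Si-:4](c1ccco1)c1ccco1>>C[S:2][SiH:4](c1ccco1)c1ccco1`, S2 carries a methyl group and H2 and has a formal positive charge, while its neighbour Si4 carries two furan rings, each bonded through carbon, and has a formal negative charge. On the right both charges are gone and the former H2 sits on Si4: the S2-H2 bond breaks and the Si4-H2 bond forms. As drawn, from left to right, this step is a shift of a hydrogen from sulfur to silicon in the Lewis adduct of a silylene with a single thiol molecule, the second half of the insertion into the S-H bond, computed in the gas phase. How high is the saddle point of this shift? What does each kind of energy make of it, what does each level make of it, and where does the step end?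

Start from the convention: unless something else is named, an energy here is an electronic energy at ωB97M-V/def2-TZVP on geometries from B3LYP-D3(BJ)/def2-SVP in the gas phase and a barrier is counted from the reactant at its lowest located minimum. On that footing the shift faces a 21.6 kcal/mol barrier at ωB97M-V/def2-TZVP//B3LYP-D3(BJ)/def2-SVP in the gas phase, in electronic energy, above the reactant at its lowest located minimum. Zero-point energy brings the step to a 19.6 kcal/mol barrier at ωB97M-V/def2-TZVP//B3LYP-D3(BJ)/def2-SVP in the gas phase, in electronic energy with zero-point energy, above the reactant at its lowest located minimum. The enthalpy of activation is the difference in enthalpy between the saddle point and the reactant, thermal terms included. For enthalpy the calculation finds a 19.4 kcal/mol barrier at ωB97M-V/def2-TZVP//B3LYP-D3(BJ)/def2-SVP in the gas phase, in enthalpy, above the reactant at its lowest located minimum. Free energy comes next, with a 19.2 kcal/mol barrier at ωB97M-V/def2-TZVP//B3LYP-D3(BJ)/def2-SVP in the gas phase, in free energy (harmonic, 1 atm), above the reactant at its lowest located minimum. The other standard state gives a 19.2 kcal/mol barrier at ωB97M-V/def2-TZVP//B3LYP-D3(BJ)/def2-SVP in the gas phase, in free energy (harmonic, 1 M), above the reactant at its lowest located minimum. With the low modes treated after Grimme, the step shows a 19.5 kcal/mol barrier at ωB97M-V/def2-TZVP//B3LYP-D3(BJ)/def2-SVP in the gas phase, in free energy (low modes after Grimme, 1 atm), above the reactant at its lowest located minimum. The same treatment at the other standard state gives a 19.5 kcal/mol barrier at ωB97M-V/def2-TZVP//B3LYP-D3(BJ)/def2-SVP in the gas phase, in free energy (low modes after Grimme, 1 M), above the reactant at its lowest located minimum.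

Now the level of theory, with the kind of energy held at electronic energy: on the geometries optimised at B3LYP-D3(BJ)/def2-SVP, the saddle point's and those of the minima on both sides, the barrier in electronic energy above the reactant at its lowest located minimum in the gas phase comes to 18.4 kcal/mol at B3LYP-D3(BJ)/def2-SVP, 17.2 kcal/mol at B3LYP/6-31G(d), 20.7 kcal/mol at M06-2X/def2-TZVP, 16.4 kcal/mol at PBE0-D3(BJ)/def2-TZVP and 21.6 kcal/mol at ωB97M-V/def2-TZVP. Each level can then be set against the one that produced the geometries. For the first pair, from B3LYP-D3(BJ)/def2-SVP to B3LYP/6-31G(d)//B3LYP-D3(BJ)/def2-SVP the barrier, counted from the reactant at its lowest located minimum, falls by 1.2 kcal/mol; both barriers are in electronic energy in the gas phase. For the second pair, from B3LYP-D3(BJ)/def2-SVP to M06-2X/def2-TZVP//B3LYP-D3(BJ)/def2-SVP the barrier, counted from the reactant at its lowest located minimum, rises by 2.3 kcal/mol; both barriers are in electronic energy in the gas phase. For the third pair, from B3LYP-D3(BJ)/def2-SVP to PBE0-D3(BJ)/def2-TZVP//B3LYP-D3(BJ)/def2-SVP the barrier, counted from the reactant at its lowest located minimum, falls by 2.0 kcal/mol; both barriers are in electronic energy in the gas phase.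

Solvent models enter last. With the first of them, at B3LYP-D3(BJ)/def2-SVP, in electronic energy, a conductor-like polarizable continuum model of acetonitrile in place of the gas phase raises the barrier, counted from the reactant at its lowest located minimum, by 2.4 kcal/mol. With the second, at B3LYP-D3(BJ)/def2-SVP, in electronic energy, the SMD (solvation model based on density) continuum model of acetonitrile in place of the gas phase raises the barrier, counted from the reactant at its lowest located minimum, by 2.0 kcal/mol. Toluene follows, and at B3LYP-D3(BJ)/def2-SVP, in electronic energy, a conductor-like polarizable continuum model of toluene in place of the gas phase raises the barrier, counted from the reactant at its lowest located minimum, by 1.3 kcal/mol. The remaining model completes the series: at B3LYP-D3(BJ)/def2-SVP, in electronic energy, the SMD (solvation model based on density) continuum model of toluene in place of the gas phase moves the barrier, counted from the reactant at its lowest located minimum, by 0.6 kcal/mol: the two values count as about the same.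

Where does the step lead? The path ends with a reaction energy of -41.2 kcal/mol at B3LYP-D3(BJ)/def2-SVP in the gas phase, in electronic energy, between the minima at the two ends of the path. The step also has a reaction energy of -44.7 kcal/mol at ωB97M-V/def2-TZVP//B3LYP-D3(BJ)/def2-SVP in the gas phase, in electronic energy, between the minima at the two ends of the path.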